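Let us begin, as you always do, with the drawn structures. The diene `[CH2:3]=[CH:8][CH:5]=[CH2:1]` carries nothing but hydrogens: C1 and C3 are its methylene ends, C5 and C8 its inner carbons. Its partner is `[CH2:2]=[C:4](CO)C(=O)OC`. What sits on the double bond there? C2 is a plain methylene end, while C4 bears both the methyl ester group and the hydroxymethyl group. In the product `COC(=O)[C@]1(CO)CC=CCC1` you find a cyclohexene ring.

Which bonds have to change? C3-C2 forms and C1-C4 forms. C8-C5 rises to a double bond. C3-C8 drops to a single bond, C5-C1 drops to a single bond, and C2-C4 drops to a single bond. At the saddle point the reacting atoms form a ring of six atoms, with the diene s-cis and the approach exo.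

How high is the barrier? That question needs a convention, and here it is: energies are given in electronic energy at ωB97M-V/def2-TZVP//B3LYP-D3(BJ)/def2-SVP in the gas phase, unless something else is named, and a barrier is counted from the separated molecules. For this saddle point you then have a barrier of 18.2 kcal/mol in electronic energy above the separated molecules at ωB97M-V/def2-TZVP//B3LYP-D3(BJ)/def2-SVP in the gas phase.

What does the kind of energy do to this number? Take the vibrations in, and the calculation gives a barrier of 20.0 kcal/mol in electronic energy with zero-point energy above the separated molecules at ωB97M-V/def2-TZVP//B3LYP-D3(BJ)/def2-SVP in the gas phase. The enthalpy of activation is the difference in enthalpy between the saddle point and the starting molecules, thermal terms included. For our step that means a barrier of 19.1 kcal/mol in enthalpy above the separated molecules at ωB97M-V/def2-TZVP//B3LYP-D3(BJ)/def2-SVP in the gas phase. And the free energy? There the same saddle point has a barrier of 32.9 kcal/mol in free energy (harmonic, 1 atm) above the separated molecules at ωB97M-V/def2-TZVP//B3LYP-D3(BJ)/def2-SVP in the gas phase. With the low modes treated differently, it becomes a barrier of 33.3 kcal/mol in free energy (low modes after Grimme, 1 atm) above the separated molecules at ωB97M-V/def2-TZVP//B3LYP-D3(BJ)/def2-SVP in the gas phase. Change the standard state as well, and you read a barrier of 31.4 kcal/mol in free energy (low modes after Grimme, 1 M) above the separated molecules at ωB97M-V/def2-TZVP//B3LYP-D3(BJ)/def2-SVP in the gas phase.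

Now keep the kind of energy and vary the level. What do the other levels say on the same geometries? Side by side, on the geometries optimised at B3LYP-D3(BJ)/def2-SVP, the saddle point's and those of the minima on both sides, the barrier in electronic energy above the separated molecules in the gas phase comes to 10.2 kcal/mol at B3LYP-D3(BJ)/def2-SVP, 20.9 kcal/mol at B3LYP/6-31G(d), 15.2 kcal/mol at B3LYP-D3(BJ)/def2-TZVP and 18.2 kcal/mol at ωB97M-V/def2-TZVP. Against the geometry's own level, going from B3LYP-D3(BJ)/def2-SVP to B3LYP-D3(BJ)/def2-TZVP//B3LYP-D3(BJ)/def2-SVP, in electronic energy in the gas phase, raises the barrier, counted from the separated molecules, by 5.0 kcal/mol. Likewise, going from B3LYP-D3(BJ)/def2-SVP to B3LYP/6-31G(d)//B3LYP-D3(BJ)/def2-SVP, in electronic energy in the gas phase, raises the barrier, counted from the separated molecules, by 10.8 kcal/mol.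

What about a medium around the molecules? For acetonitrile, going from the gas phase to the SMD (solvation model based on density) continuum model of acetonitrile at B3LYP-D3(BJ)/def2-SVP, in electronic energy, moves the barrier, counted from the separated molecules, by 0.2 kcal/mol, which counts as about the same. For toluene, going from the gas phase to the SMD (solvation model based on density) continuum model of toluene at B3LYP-D3(BJ)/def2-SVP, in electronic energy, moves the barrier, counted from the separated molecules, by 0.2 kcal/mol, which counts as about the same.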